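The trifluoromethyl member: `COC(=O)[N:4]=[N+:1]=[N-:5].FC(F)(F)C[C:9]#[CH:2]>>COC(=O)[n:4]1[n:1][n:5][cH:2][c:9]1CC(F)(F)F`. The 3-furyl member: `COC(=O)[N:4]=[N+:1]=[N-:5].c1cc(C[C:9]#[CH:2])co1>>COC(=O)[n:4]1[n:1][n:5][cH:2][c:9]1Cc1ccoc1`.

The pair shown is made of two reactions of a single class: from left to right as drawn, a 1,3-dipolar cycloaddition of an azide to an alkyne each time.

Both reactions share one azide, a chain of N4, N1 and N5 that carries the methyl ester group on N4. Both also use a terminal alkyne, in which C2 bears hydrogen and C9 bears a methylene carbon. On the left-hand side of the trifluoromethyl member stand the azide and the alkyne whose methylene carbon carries a trifluoromethyl group. On the left-hand side of the 3-furyl member stand the azide and the alkyne whose methylene carbon carries a 3-furyl group, a furan ring attached through a ring carbon that is not bonded to the oxygen. Each right-hand side is a single molecule, built on a ring of five atoms: N4, N1, N5, C2 and C9. Two bonds form in each reaction, N4-C9 and N5-C2, and they close that ring. The triple bond between C9 and C2 is gone, and so are the formal charges of the azide chain on N1 and N5. The one group that is changed is the substituent on the methylene carbon. On both sides of both reactions it stands neither on C9 nor next to it, because the methylene carbon lies between the group and C9. On the right-hand side, C9 is a ring atom bonded to N4, which still bears the ester group.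

Lower means more negative or less positive, and a lower member is named only where the two differ by more than 1.0 kcal/mol; reactants and products keep the structures optimised at B3LYP-D3(BJ)/def2-SVP, where their harmonic frequencies are computed as well; right-hand side less left-hand side, taken between the separate, relaxed molecules of the two sides: that is either member's reaction energy; only the kind of energy changes; level and medium stay B3LYP-D3(BJ)/def2-SVP and the gas phase; in the free energies the temperature is 298.15 K and each molecule is an ideal gas at 1 atm; a product that is one molecule has less free motion than the two reactants had, and only the free energy counts that loss of entropy.

In electronic energy, -68.7 kcal/mol is computed as the reaction energy of the trifluoromethyl member, -70.0 kcal/mol as that of the 3-furyl member; the two differ by 1.3 kcal/mol, with the 3-furyl member the lower.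

The trifluoromethyl member's reaction energy in free energy amounts to -50.5 kcal/mol, the 3-furyl member's to -51.3 kcal/mol; the two differ by 0.8 kcal/mol: too close to call.

The difference, the 3-furyl member's reaction energy less the trifluoromethyl member's, is itself a reaction energy: that of a formal exchange, the 3-furyl member's reaction run forwards and the trifluoromethyl member's run backwards.

Between electronic energy and free energy the shifts in reaction energy are +18.2 kcal/mol for the trifluoromethyl member, +18.7 kcal/mol for the 3-furyl member; that takes the difference from -1.3 kcal/mol to -0.8 kcal/mol: a change of 0.5 kcal/mol.

Within the class (420 counted pairs from 327 reactions), by size, reaction energies shift by 18.2 kcal/mol in the median and differences change by 0.4 kcal/mol; eight in ten differences change by no more than 0.8 kcal/mol; 264 pairs can be ranked in electronic energy, and in free energy the ranking is unchanged in 225, reversed in none and lost, as too close, in 39; this pair is part of that count.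

Looking ahead to the next pair of this class, the difference in free energy can be put equal to the one in electronic energy, a rule that is off by 0.8 kcal/mol or less eight times out of ten; the ranking is kept in 225 of 264 ranked pairs; for a single reaction energy the median shift is 18.2 kcal/mol, two times the difference's 0.4 kcal/mol or more; what is measured is the change of the kind of energy, not the error of the harmonic treatment.

The rule, applied to this pair, misses by 0.5 kcal/mol, within the 0.8 kcal/mol allowed; the ranking that can be given in electronic energy, with the 3-furyl member lower, is too close to call in free energy.

How often such an estimate holds was counted on some computed cases of the class; for further cases it may hold less often.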